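In `CC(=O)[N-:5][N+:3](C)=[CH2:6]` the anionic nitrogen N5 carries an acetyl group, and the cationic nitrogen N3 beside it bears a methyl group and is double-bonded to the methylene carbon C6. In `FC(F)[C:9]#[CH:4]` the triple bond joins C9, which carries a difluoromethyl group, to the terminal carbon C4, which bears a hydrogen. The one molecule offers N5 and C6 as its reacting ends, and the other offers C4 and C9. Two orientations of the pair are open, and each makes two new bonds. The substituted carbon at nitrogen path forms C6-C4 and N5-C9: `CC(=O)[N-:5][N+:3](C)=[CH2:6].FC(F)[C:9]#[CH:4]>>CC(=O)[N:5]1[N:3](C)[CH2:6][CH:4]=[C:9]1C(F)F`. The substituted carbon at carbon path forms C6-C9 and N5-C4: `CC(=O)[N-:5][N+:3](C)=[CH2:6].FC(F)[C:9]#[CH:4]>>CC(=O)[N:5]1[N:3](C)[CH2:6][C:9](C(F)F)=[CH:4]1`. On both paths C6-N3 drops to a single bond, and the triple bond of the alkyne becomes a double bond. Each product holds a five-membered ring. The formal charges on N3 and N5 are gone in both products, the methyl group stays on N3, and the acetyl group stays on N5. In `CC(=O)N1C(C(F)F)=CCN1C` the difluoromethyl group stands on the ring carbon bonded to the acetylated nitrogen; in `CC(=O)N1C=C(C(F)F)CN1C` it stands on the ring carbon bonded to the methylene carbon.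

The forecaster mistook C6 for the more nucleophilic end, which in an azomethine imine like this one is the terminal nitrogen, and reasoned that the acetyl group would drain electron density from N5. The forecaster thought that the difluoromethyl group would pull the alkyne slightly electron-poor and that the empty orbital would have its larger lobe on C4. On that mistaken view of C6, electronic matching should then join C6 to C4 and close N5 onto C9. The forecaster argued that a difluoromethyl-bearing carbon next to C6 would add repulsion and that the flatter acyl nitrogen would tolerate the substituent better. The forecaster expected that the substituted carbon at nitrogen path would have the lower barrier. Here the level is ωB97M-V/def2-TZVP//B3LYP-D3(BJ)/def2-SVP in the gas phase, energies are told in electronic energy and a barrier is measured from the separated molecules, save where something else is named. The blind forecast that the substituted carbon at nitrogen path would have the lower barrier does not hold: the barrier in electronic energy above the separated molecules at ωB97M-V/def2-TZVP//B3LYP-D3(BJ)/def2-SVP in the gas phase on the substituted carbon at carbon path, 8.8 kcal/mol, and that on the substituted carbon at nitrogen path, 8.7 kcal/mol, are about the same.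

Attention now turns to the transition states. The bond orders are of Wiberg's kind, in the IAO basis, at B3LYP-D3(BJ)/def2-SVP. How far has each forming bond come at its saddle point? The transition state is early in both paths. Starting with the path that joins C6 to C4, C6-C4 stands at 33% of its change in bond order at the transition state of the substituted carbon at nitrogen path, and N5-C9 stands at 19% of its change in bond order. On the path that joins C6 to C9, C6-C9 stands at 22% of its change in bond order at the transition state of the substituted carbon at carbon path, and N5-C4 stands at 23% of its change in bond order. At the transition state of the substituted carbon at carbon path, N5-C4 and C6-C9 are about equally far along.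

With both saddle points described, the two barriers can stand side by side. The barrier in electronic energy above the separated molecules at ωB97M-V/def2-TZVP//B3LYP-D3(BJ)/def2-SVP in the gas phase of the substituted carbon at nitrogen path and that of the substituted carbon at carbon path lie 0.1 kcal/mol apart, which counts as about the same. The substituted carbon at nitrogen path and the substituted carbon at carbon path lie too close to name a winner.

What of the two transition states as wholes? For the forming bonds taken as a pair, the mean share of their change in bond order that the two forming bonds have made at the transition state of the substituted carbon at carbon path, 23%, and that at the transition state of the substituted carbon at nitrogen path, 26%, are about the same. On the balance within each pair, the synchronicity at the transition state of the substituted carbon at carbon path, 0.98, is larger than that at the transition state of the substituted carbon at nitrogen path, 0.72. The two rings at the end of the paths come next. For the step from the separated molecules to each ring, the reaction energy in electronic energy between the separate, relaxed molecules of the two sides at ωB97M-V/def2-TZVP//B3LYP-D3(BJ)/def2-SVP in the gas phase on the substituted carbon at carbon path, -69.9 kcal/mol, is lower than that on the substituted carbon at nitrogen path, -67.9 kcal/mol. A further comparison returns to the barriers: the barrier in electronic energy above the separated molecules at B3LYP-D3(BJ)/def2-SVP in the gas phase on the substituted carbon at carbon path, 3.8 kcal/mol, and that on the substituted carbon at nitrogen path, 3.9 kcal/mol, are about the same.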